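Bonds to make and break, by label, in `C[O:8][C:3]Cl.C[SiH:6](C)c1ccc(F)cc1>>C[O:8][C@H:3](Cl)[Si:6](C)(C)c1ccc(F)cc1`: C3-Si6 and C3-H6 are new on the product side, and Si6-H6 is gone. The step drawn here, read from left to right, is an insertion of a singlet carbene into the Si-H bond of a hydrosilane.

The left side holds two molecules, both drawn neutral. The carbene is `C[O:8][C:3]Cl`: C3 is a carbon with only two neighbours, the methoxy oxygen O8 and a chlorine, and it carries no hydrogen. The hydrosilane is `C[SiH:6](C)c1ccc(F)cc1`: Si6 has four neighbours, namely two methyl groups, a para-fluorophenyl ring and H6, the one hydrogen on silicon in this molecule.

The right side holds one molecule, `C[O:8][C@H:3](Cl)[Si:6](C)(C)c1ccc(F)cc1`. Si6 and H6, the two atoms of the lost bond, are now both attached to C3, which has gone from two neighbours to four. Si6 still has four neighbours, with C3 standing in the place that H6 held on the left side. H6 is now a hydrogen on carbon, and the product has no hydrogen on silicon. The four groups on C3 are all different, and the product is drawn with one defined configuration at that carbon, which makes C3 a stereocentre that the carbene side of the drawing does not have.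

Geometries, harmonic frequencies and energies are all computed at B3LYP-D3(BJ)/def2-SVP in the gas phase; throughout this class two molecules become one; both reaction energies are taken between the separate, relaxed molecules of the two sides, the reactant side's energy being taken off the product side's; the free energies refer to 298.15 K and to ideal gases at 1 atm each; by the entropy term is meant minus the temperature times the step's change of entropy: plus where entropy falls, minus where it rises. This step's reaction energy: -67.2 kcal/mol in electronic energy, -50.0 kcal/mol in free energy; the correction is +17.2 kcal/mol. By itself the entropy term is +13.1 kcal/mol: of two molecules' translation and rotation only one molecule's is left in the product; zero-point energy and thermal enthalpy account for the other +4.1 kcal/mol of the correction. Over 30,148 computed steps of every class in which two molecules become one (up to 28 non-hydrogen atoms), the corrections centre on a median of +18.1 kcal/mol, with four in five between +16.0 kcal/mol and +19.8 kcal/mol; for a similar step of a class not counted here the rule by the count of molecules says: add 18.1 kcal/mol to its electronic reaction energy; margin 2.1 kcal/mol. The margin is too narrow for some kinds of joining, though, whose correction is only about 15 kcal/mol. In this class by itself 41 steps are counted: a median correction of +16.6 kcal/mol, with four in five from +15.4 kcal/mol to +18.3 kcal/mol; this step's own correction lies inside that range. To estimate the reaction energy in free energy of a further step of this class, add 16.6 kcal/mol to its electronic reaction energy and allow a margin of 1.7 kcal/mol, that range's farthest reach from its median, which covers at least four in five of the counted steps; both margins are on the correction between the two kinds of energy, neither on the level's own error. Here the rule by the count of molecules yields -49.1 kcal/mol and the calculation -50.0 kcal/mol: a gap of 0.9 kcal/mol, inside that rule's margin of 2.1 kcal/mol. The class's rule yields -67.2 kcal/mol plus 16.6 kcal/mol, that is -50.6 kcal/mol, and leaves 0.6 kcal/mol to the computed -50.0 kcal/mol: inside the class's margin of 1.7 kcal/mol; the nearer estimate is the class's.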